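A: Look at the bonds to be made and broken in `C[N+:6](C)(C)[N-:2][C:3](=[O:1])[c:8]1cccc(F)c1>>C[N:6](C)C.Fc1ccc[c:8]([N:2]=[C:3]=[O:1])c1`. C8-N2 forms, C8-C3 breaks and N2-N6 breaks.

B: Where do those atoms sit on the left side?

A: N2 carries the negative formal charge and is bonded to N6 and C3. N6 carries the positive formal charge and three methyl groups. So the two charges stand on neighbouring nitrogens of one molecule. C3 is the carbonyl carbon, with O1 on it, and it is joined to C8, a carbon of the six-membered ring. The fluorine stands meta to C8.

B: And on the right side?

A: Two neutral molecules. N6 has gone off as trimethylamine, with its three methyl groups. The other molecule is the aryl isocyanate. C8 now holds N2 in place of C3, on the same ring, with the fluorine still meta to it. C3 stays bonded to N2 and O1 on both sides, and C3-N2 rises to a double bond. Nothing is added from outside: both sides hold the same atoms.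

A: The step drawn here, read from left to right, is a Curtius-type rearrangement of an N-acyl aminimide, the carbon group passing from the acyl carbon to nitrogen as the tertiary amine leaves.

B: Which level found the structures?

A: The saddle point and the minima on both sides were optimised at B3LYP-D3(BJ)/def2-SVP in gas phase. Every other level is a single point on those geometries.

B: Two things stay open, then. How high is the saddle point above the reactant, and how far does that number differ from one level to the next?

A: Energies are given in electronic energy at B3LYP-D3(BJ)/def2-SVP in the gas phase, unless something else is named, and a barrier is counted from the reactant at its lowest located minimum.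

B: What does B3LYP/def2-SVP do to the barrier?

A: In electronic energy in the gas phase, the change from B3LYP-D3(BJ)/def2-SVP to B3LYP/def2-SVP//B3LYP-D3(BJ)/def2-SVP lowers the barrier, counted from the reactant at its lowest located minimum, by 2.0 kcal/mol.

B: And another functional on the same basis set, PBE0-D3(BJ)/def2-SVP?

A: In electronic energy in the gas phase, the change from B3LYP-D3(BJ)/def2-SVP to PBE0-D3(BJ)/def2-SVP//B3LYP-D3(BJ)/def2-SVP raises the barrier, counted from the reactant at its lowest located minimum, by 3.7 kcal/mol.

B: Now ωB97X-D/def2-TZVP, where the basis set is a different one as well?

A: In electronic energy in the gas phase, the change from B3LYP-D3(BJ)/def2-SVP to ωB97X-D/def2-TZVP//B3LYP-D3(BJ)/def2-SVP raises the barrier, counted from the reactant at its lowest located minimum, by 1.9 kcal/mol.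

B: Those are differences. What are the barriers themselves, level by level?

A: On the geometries optimised at B3LYP-D3(BJ)/def2-SVP, the saddle point's and those of the minima on both sides, the barrier in electronic energy above the reactant at its lowest located minimum in the gas phase comes to 35.9 kcal/mol at B3LYP-D3(BJ)/def2-SVP, 33.9 kcal/mol at B3LYP/def2-SVP, 39.6 kcal/mol at PBE0-D3(BJ)/def2-SVP and 37.8 kcal/mol at ωB97X-D/def2-TZVP.

B: Now the two ends of the step. What reaction energy goes with each level?

A: The calculation gives a -17.7 kcal/mol reaction energy in electronic energy between the separate, relaxed molecules of the two sides at B3LYP-D3(BJ)/def2-SVP in the gas phase. Next comes a -25.4 kcal/mol reaction energy in electronic energy between the separate, relaxed molecules of the two sides at B3LYP/def2-SVP//B3LYP-D3(BJ)/def2-SVP in the gas phase. Then come a -15.2 kcal/mol reaction energy in electronic energy between the separate, relaxed molecules of the two sides at PBE0-D3(BJ)/def2-SVP//B3LYP-D3(BJ)/def2-SVP in the gas phase and a -18.8 kcal/mol reaction energy in electronic energy between the separate, relaxed molecules of the two sides at ωB97X-D/def2-TZVP//B3LYP-D3(BJ)/def2-SVP in the gas phase.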